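How high is the barrier of this step? I write it down as drawn: `c1ccccc1N1[C@@H](c2ccncc2)[CH:7]C1=O.[CH2:8]=[CH:4]C(=O)OC>>C(=O)([CH:4][CH2:8][C@@H:7]1[C@@H](N(C1=O)c1ccccc1)c1ccncc1)OC`. In kind, the step is an attack of a carbon radical on an alkene with an acceptor group.

I read the substrate. It holds a four-membered ring of three carbons and one nitrogen. The nitrogen bears a phenyl group. One ring carbon bears a pyridyl group, and another is a carbonyl carbon. C7 lies between those two carbons, carries one hydrogen, and is the radical centre. Now the methyl acrylate. C8 is the methylene end. C4 bears the ester group.

What has to change? One bond forms: C7-C8. C8-C4 falls to a single bond. In the product the radical centre sits on C4, next to the ester group. No bond breaks as drawn. I have two questions. How close are C7 and C8 at the saddle? How much has C8-C4 stretched there?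

I take the forming bond. The optimised structure has C7-C8 at 2.29 Å at the transition state, and I set beside it C7-C8 measuring 1.53 Å at the end of the path. Now the other bond. I put three pictures side by side: C8-C4 measuring 1.32 Å at the start of the path, C8-C4 measuring 1.35 Å in the transition structure and C8-C4 measuring 1.48 Å in the path's last minimum.

That settles the geometry, so I turn to the height. I fix my terms: counting starts at the partners' complex, with gas-phase electronic energy. The neural network potential OrbMol v2 yielded energies and geometries. The calculation yields a barrier of 8.2 kcal/mol. Where does the step finish? I note a reaction energy of -28.8 kcal/mol from one end of the path to the other. Just one starting arrangement and conformer of the partners was followed. The potential was fitted to ωB97M-V/def2-TZVPD.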